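`Br[C:9]([CH:6]=[CH2:5])=[CH2:1].CC/[CH:4]=[N:2]/C`

The ring in which the bonds change holds six atoms, C1, C9, C6 and C5 from the diene, N2 and C4 from the imine, and the bromo reaction lays them out: `Br[C:9]([CH:6]=[CH2:5])=[CH2:1].CC/[CH:4]=[N:2]/C>>CC[C@@H:4]1[CH2:1][C:9](Br)=[CH:6][CH2:5][N:2]1C`. C1-C4 forms and C5-N2 forms. C9-C6 rises to a double bond, while C1-C9, C6-C5 and C4-N2 each drop to a single bond. The acetyl member starts from the diene `[CH2:5]=[CH:6][C:9](=[CH2:1])C(C)=O` and meets the same imine, `CC/C=N/C`: an acetyl group stands on C9 where the bromo member has bromine. C9 itself gains no new bond. It sits next to C1, which gains one, and C6 lies between it and C5.

What does this one group do to the barrier? And what has to be known about each new bond? Every claim about a barrier needs its footing: unless the sentence names something else, read every energy as electronic energy at ωB97M-V/def2-TZVP on geometries from B3LYP-D3(BJ)/def2-SVP in the gas phase and every barrier as measured from the separated molecules. For this pair, going from the bromo member to the acetyl member lowers the barrier in electronic energy above the separated molecules at ωB97M-V/def2-TZVP//B3LYP-D3(BJ)/def2-SVP in the gas phase by 2.1 kcal/mol, from 22.7 kcal/mol to 20.6 kcal/mol.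

The next thing to examine is each transition state. Any claim on charge or progress needs its scale too: charges are IAO charges and bond orders are Wiberg bond orders in the IAO basis, at B3LYP-D3(BJ)/def2-SVP. C1 is the neighbour of the changed carbon. How long is C1-C4 in each structure? C1-C4 at the transition state of the bromo member, 2.51 Å, is longer than that bond at the transition state of the acetyl member, 2.30 Å. And C5-N2, at the other end of the diene? C5-N2 at the transition state of the acetyl member, 2.03 Å, is longer than that bond at the transition state of the bromo member, 1.91 Å. Which new bond has come further in the bromo structure? Here the calculation finds that at the transition state of the bromo member, C5-N2 is further along than C1-C4. Where on the path do the two structures stand? The transition state is early in both members.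

Do the reacting atoms carry the same charge in both? On C1, the charge on C1 at the transition state of the acetyl member, -0.28 e, is more positive than that at the transition state of the bromo member, -0.35 e. On N2, the charge on N2 at the transition state of the bromo member, -0.20 e, is more positive than that at the transition state of the acetyl member, -0.23 e. Two reacting carbons remain, and the two members are about the same in the charge on C5 and the charge on C4, all at the transition state.

Where does each step end, once the ring is closed? The reaction energy in electronic energy between the separate, relaxed molecules of the two sides at ωB97M-V/def2-TZVP//B3LYP-D3(BJ)/def2-SVP in the gas phase for the bromo member, -34.0 kcal/mol, is higher than that for the acetyl member, -37.5 kcal/mol. How do the two barriers stand at the level of the geometries? The barrier in electronic energy above the separated molecules at B3LYP-D3(BJ)/def2-SVP in the gas phase for the bromo member, 16.9 kcal/mol, is higher than that for the acetyl member, 15.2 kcal/mol.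

And the C1-C4 distance at the transition state: does it go along with the barrier here?

In this pair the lower barrier in electronic energy above the separated molecules at ωB97M-V/def2-TZVP//B3LYP-D3(BJ)/def2-SVP in the gas phase goes with the shorter C1-C4 distance at the transition state.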